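Let us start with what the drawing shows: `CN(C)[C:3]([O:8][C@H:6](C)[CH:4]=[CH2:5])=[CH2:2]>>CN(C)[C:3](=[O:8])[CH2:2][CH2:5]/[CH:4]=[CH:6]/C`. C3 carries a dimethylamino group, the methylene end C2 and the oxygen O8. O8 is tied to C6, and C6 bears a methyl group and the vinyl unit made of C4 and C5. So six atoms lie in a chain, from C2 through C3, O8, C6 and C4 to C5, and the two ends are unbonded in the reactant.

In the product, C2-C5 is a new bond. O8-C6 breaks. C3-O8 rises to a double bond, and so we end with a dimethylamide group. C6-C4 rises to a double bond. C2-C3 drops to a single bond, and C4-C5 drops to a single bond. At the transition state the reacting atoms form a ring of six atoms, a chair.

Now, what would one expect from the structures alone? The forecaster reasoned that no intermediate would intervene and that both main bond changes would pass through one saddle point in a single stage. It reasoned that the dimethylamino group on C3 should act as a donor and lend the rearrangement a dissociative character. The forecaster expected O8-C6 to stretch while the ends C2 and C5 would still be apart, so the breaking bond should change before the forming one. The forecaster argued that the gain from making an amide carbonyl should put the transition state early. For the barrier, the forecaster thought that the amino donor should make the climb easier than in a plain allyl vinyl ether.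

Let us walk the path from the reactant end. We need two conventions on the board. For the energies: unless something else is named, an energy here is an electronic energy at B3LYP-D3(BJ)/def2-SVP in the gas phase, and a barrier is counted from the minimum at the reactant end of the path. For the bonds: by bond order is meant the Wiberg bond order in the IAO basis.

Where is the top? In the calculation, the transition state comes at 38% of the stretch of the path in which the bonds change. The climb to it comes out as a barrier in electronic energy above the minimum at the reactant end of the path at B3LYP-D3(BJ)/def2-SVP in the gas phase that comes to 17.6 kcal/mol. On the same geometries we also have a barrier in electronic energy above the minimum at the reactant end of the path at ωB97M-V/def2-TZVP//B3LYP-D3(BJ)/def2-SVP in the gas phase that comes to 23.4 kcal/mol. As for the height, the blind forecast of 22.0 kcal/mol for the barrier in electronic energy above the minimum at the reactant end of the path at B3LYP-D3(BJ)/def2-SVP in the gas phase lies 4.4 kcal/mol over the calculated value.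

On where the saddle point lies: the blind forecast that the transition state would be early holds: judged by how far the bond changes have come, the transition state is early.

Next we look at the two ends of the chain and at the oxygen's link to C6, a little past the top: at 49% of the stretch of the path in which the bonds change the electronic energy at B3LYP-D3(BJ)/def2-SVP in the gas phase is 16.4 kcal/mol above the minimum at the reactant end of the path, with C2-C5 at 2.32 Å (bond order 0.41), O8-C6 at 1.99 Å (0.32).

How do the two bonds stand relative to each other? At the top itself, O8-C6 is further along than C2-C5 at the transition state. Along the path, O8-C6 reaches half of its change at 39% of the stretch of the path in which the bonds change, and C2-C5 reaches half of its change at 55% of that stretch. The blind forecast that O8-C6 would change before C2-C5 along the path has the numbers leaning its way: they put O8-C6 ahead, though not by enough on every measure for a firm call.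

What remains is the number of stages. The forecast that the path would run in one stage holds: the path has a single stage.

Finally we go to the product end and look at the same two contacts once more, now with the amide drawn in: at 100% of the stretch of the path in which the bonds change the electronic energy at B3LYP-D3(BJ)/def2-SVP in the gas phase is 17.4 kcal/mol below the minimum at the reactant end of the path, with C2-C5 at 1.65 Å (bond order 0.92), O8-C6 at 2.38 Å (0.04).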